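Which bonds change in `NC(=O)[C:9]([CH2:7][CH2:2][CH:8]=[CH2:6])=[CH2:5]>>NC(=O)[C:9](=[CH2:7])[CH2:5][CH2:6][CH:8]=[CH2:2]`, and how high is its barrier? The ring in which the bonds change runs through C5, C9, C7, C2, C8 and C6; at the saddle point these six reacting atoms form a boat. The step drawn here, read from left to right, is a Cope rearrangement. The molecules on the two sides of this step are the same, though atoms have changed places: the step is degenerate. The reactant is an open chain with two carbon-carbon double bonds, C9-C5 and C6-C8, with C5 and C6 as methylene ends. C9 bears the amide group, C8 bears one hydrogen, and the methylene groups C7 and C2 link C9 to C8. C6-C5 forms between the two methylene ends and C2-C7 breaks. C9-C5 drops to a single bond and C6-C8 drops to a single bond; C8-C2 rises to a double bond and C7-C9 rises to a double bond. In the product, C5 and C6 are the methylene groups of the chain, while C7 on C9 and C2 on C8 are the new methylene ends. B3LYP-D3(BJ)/def2-SVP, gas phase, for energies, geometries and harmonic frequencies alike; in this class one molecule passes through the saddle point, and both barriers count from the reactant at its lowest located minimum. The zero-point energy is the vibrational energy left at absolute zero; the saddle point's share less the starting point's is added to the electronic barrier. A correction of -1.5 kcal/mol leads from this step's barrier of 39.8 kcal/mol in electronic energy to 38.3 kcal/mol with zero-point energy. Among 506 steps of this class the correction runs from -1.5 kcal/mol to -0.5 kcal/mol in four cases of five, with -1.1 kcal/mol as its median; the step told here lies at the lower end of that range. For a further step of the class: its electronic barrier less 1.1 kcal/mol, margin 0.6 kcal/mol: enough in at least four of five counted steps. Here: 39.8 kcal/mol less 1.1 kcal/mol leaves 38.7 kcal/mol, against 38.3 kcal/mol computed: 0.4 kcal/mol apart, inside the margin.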